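I have one drawing in front of me: `c1ccc2c(c1)CCC[C@H](C[N:4](CCCNC1=NCCCN1)CCC[CH2:1][Br:6])O2>>[Br-:6].c1ccc2c(c1)CCC[C@H](C[N+:4]1(CCCNC3=NCCCN3)CCC[CH2:1]1)O2`.

The forecaster thought first of charge. It reasoned that a neutral molecule would become a separated pair of ions. It expected nothing but the molecule itself to support that charge. The forecaster judged that such a step would be costly. The forecaster pictured a late transition state with a well stretched carbon-bromine bond. It reasoned that the chain could reach a nearly collinear line of nitrogen, carbon and bromine. An unbranched primary carbon should keep the resistance moderate. The forecaster thought the cyclic guanidine group was the main complication. It argued that the acidic hydrogen of that group could fold back on the departing bromide. The forecaster concluded that this support would lower the barrier below that of an unassisted closure. It inferred one figure for the barrier from this. Contact with the bromide should favour a substantial extension of the carbon-bromine bond. The forecaster expected the forming carbon-nitrogen bond to be fairly advanced. The ring tether and the late character should both bring the nitrogen close.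

Now I read the drawing myself. In kind, the step is a ring closure in which an amine displaces bromide from its own chain. N4 carries a four-carbon arm that ends in C1, and C1 bears Br6. C1-N4 forms. Br6-C1 breaks. The product has a five-membered ring with a positively charged nitrogen in it, and bromide stands apart as an ion. I commit to that reading and turn to the energies.

OrbMol v2, a neural network potential, gave the geometries and energies. One convention applies: barriers are measured from the minimum at the reactant end of the path and given as gas-phase free energy (298 K, 1 atm, low modes after Grimme), unless said otherwise.

How high is the transition state? The calculation gives a barrier of 21.3 kcal/mol. The blind forecast of 21.0 kcal/mol for the barrier lies 0.3 kcal/mol under the calculated value. Next comes a reaction energy of 0.6 kcal/mol, between the minima at the two ends of the path, where the products lie together as an ion pair. Only one starting conformer was followed.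

I move on to the bonds. GFN2-xTB supplied the Wiberg bond orders. The saddle point has C1-N4 with a bond order of 0.32 at the transition state, beside Br6-C1 with a bond order of 0.55.

Now the lengths, and I take the forming bond. The product has C1-N4 measuring 1.53 Å at the product end of the path. The optimised saddle point has C1-N4 measuring 2.07 Å at the transition state. The forecast of 2.08 Å for C1-N4 is 0.01 Å longer than the calculated value.

One bond remains. The reactant has Br6-C1 measuring 1.96 Å at the reactant end of the path. The transition state has Br6-C1 measuring 2.49 Å at the transition state. The forecast of 2.55 Å for Br6-C1 is 0.06 Å longer than the calculated value. The potential learned to reproduce ωB97M-V/def2-TZVPD energies and forces. The reaction energy is uphill only because nothing solvates the ions in the gas phase: in a polar solvent such a ring closure runs downhill, to the ammonium salt.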